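The bonds to be made and broken are read from the labelled reaction: `C[Si](C)(C)[N:4]=[N+:8]=[N-:7].CC(=O)N[CH:2]=[CH2:6]>>CC(=O)N[C@H:2]1[N:7]=[N:8][N:4]([Si](C)(C)C)[CH2:6]1`. As drawn, from left to right, this step is a 1,3-dipolar cycloaddition of an azide to an alkene. On the product side, N4-C6 and N7-C2 are new bonds. No drawn bond is lost outright: N4-N8 drops to a single bond, and C6-C2 drops to a single bond. The left-hand molecule is trimethylsilyl azide, a chain of three nitrogens, N4, N8 and N7, in which N4 carries the silicon with its three methyl groups, N8 has the formal positive charge and N7 the formal negative charge. Its partner is an enamide, with C2 and C6 as the two alkene carbons: C2 bears one hydrogen and the nitrogen of the acetamide group, and C6 is a methylene end. The product is one neutral molecule, a triazoline, with a five-membered ring of C2, N7, N8, N4 and C6 and a double bond between N7 and N8. In this ring the trimethylsilyl group stands on N4, the acetamide nitrogen stands on the stereocentre C2, C6 is a ring methylene, and N7 and N8 carry no substituent. Only the level of the energy changes: the geometries are those of B3LYP-D3(BJ)/def2-SVP; each reaction energy is taken between the separate, relaxed molecules of the two sides; the energies are electronic, in the gas phase. The reaction energy of this step is -18.6 kcal/mol at M06-2X/def2-TZVP, -22.4 kcal/mol at ωB97M-V/def2-TZVP: a shift of -3.8 kcal/mol. In this class, with 636 steps counted, the same change of level shifts the reaction energy by -3.4 kcal/mol in the median, by -4.0 kcal/mol to -2.8 kcal/mol in eight of ten; this step is among those counted and lies inside that span. On a further step of the class, its reaction energy at M06-2X/def2-TZVP less 3.4 kcal/mol stands for the one at ωB97M-V/def2-TZVP, usually to within 0.6 kcal/mol, that span's farthest reach from its median; it is the shift's spread that the margin measures: how near either level comes to the true value is another matter. Applied to this step, the rule turns -18.6 kcal/mol into -22.0 kcal/mol (less 3.4 kcal/mol); at ωB97M-V/def2-TZVP the calculation gives -22.4 kcal/mol; the difference, 0.4 kcal/mol, is inside the margin.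

How often such an estimate holds was counted on some computed cases of the class; for further cases it may hold less often.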